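The bonds to make and break are named by the atom labels in this reaction: `C[CH:9]=[CH2:3].CC[CH:6]([OH:2])[CH2:7]O>>C[CH:9]([CH3:3])[CH2:7]O.CC[CH:6]=[O:2]`. The bonds that change in this step: a carbon-carbon bond forms, a carbon-hydrogen bond forms, a carbon-carbon bond breaks, a hydrogen-oxygen bond breaks, a carbon-oxygen single bond becomes a double bond and a carbon-carbon double bond becomes a single bond; the members of its class, steps that start from two molecules, drawn from a public data set and recomputed here, share this pattern. Of a structure only the changing bonds, and which of them have an atom in common, decide on membership; 10 non-hydrogen atoms is the largest member's size.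

One molecule is propene, `C[CH:9]=[CH2:3]`. Its double bond joins C9, which bears a methyl group and one hydrogen, to C3, the terminal methylene carbon with two hydrogens. The other molecule is a diol with a four-carbon chain, `CC[CH:6]([OH:2])[CH2:7]O`. Its C6 bears an ethyl group, one hydrogen, C7 and the hydroxyl oxygen O2, and O2 carries H2. C7 is a methylene carbon with its own hydroxyl group. On the diol's side, O2-H2 breaks and C6-C7 breaks. On the propene side, C3-H2 forms and C9-C7 forms. C9-C3 drops to a single bond, and C6-O2 rises to a double bond. At the saddle point the reacting atoms form a ring of six atoms, with C3, H2, O2, C6, C7 and C9 in that order around it. One product is isobutanol, `C[CH:9]([CH3:3])[CH2:7]O`: C3 is now a methyl group, and C9 bears C7 with its hydroxyl group. The other product is propanal, `CC[CH:6]=[O:2]`, whose C6 is an aldehyde carbon with its ethyl group, its hydrogen and a double bond to O2.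

In this class two molecules meet at the saddle point; level, geometries and harmonic frequencies: B3LYP-D3(BJ)/def2-SVP; ideal gases, 298.15 K, 1 atm each; barriers count from the separated molecules. To the electronic barrier are added the changes in zero-point energy and thermal enthalpy and the entropy term, which is minus the temperature times the change in entropy. This step's barrier is 70.6 kcal/mol in electronic energy and 80.4 kcal/mol in free energy: a correction of +9.8 kcal/mol. By itself the entropy term is +12.5 kcal/mol: two molecules that moved freely are one unit at the saddle point, and that motion is now vibration. Four in five of 67 counted steps of the class show a correction from +7.6 kcal/mol to +10.8 kcal/mol, median +9.3 kcal/mol; this step's correction lies inside that range. A margin of 1.7 kcal/mol around the electronic barrier plus 9.3 kcal/mol took in at least four in five of these steps: keep it for a further step. Applied here the rule yields 79.9 kcal/mol, the calculation 80.4 kcal/mol; that leaves 0.5 kcal/mol, which is inside the margin. With the geometries unchanged, a better level, ωB97M-V/def2-TZVP, gives this step an electronic barrier of 84.0 kcal/mol.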